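The question is which bonds have to be made and broken in the step `N[C:3](=O)[O:6]O.C=[CH2:1]>>C=[CH:1][C:3](N)=O.O[OH:6]`, and how its barrier is corrected between two kinds of energy. The bonds that change in this step: a carbon-carbon bond forms, a hydrogen-oxygen bond forms, a carbon-hydrogen bond breaks and a carbon-oxygen bond breaks; the members of its class, steps that start from two molecules, drawn from a public data set and recomputed here, share this pattern. In the steps of one class the same bonds change and the same ones share an atom; the members have at most 10 non-hydrogen atoms.

C3-C1 and O6-H1 have to be made; C1-H1 and C3-O6 have to be broken. One molecule, `N[C:3](=O)[O:6]O`, has a carbonyl carbon, C3, that carries three groups: an amino group, a doubly bonded oxygen, and O6, the inner oxygen of a peroxy chain that ends in a hydroxyl group. The other molecule, `C=[CH2:1]`, is ethene: C1 is doubly bonded to a methylene end and carries H1 and one further hydrogen. At the saddle point the reacting atoms form a ring of four atoms, running C3, C1, H1, O6, and the two atoms of each bond that is made or broken are neighbours in it. New in the product `C=[CH:1][C:3](N)=O`, acrylamide, is the C3-C1 bond: C1 now bears C3 in place of H1, and C3 bears a vinyl group in place of the peroxy chain. New in the product `O[OH:6]`, hydrogen peroxide, is the O6-H1 bond: O6 now bears the former H1 beside its neighbouring oxygen.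

In this class two molecules meet at the saddle point; level, geometries and harmonic frequencies: B3LYP-D3(BJ)/def2-SVP; ideal gases, 298.15 K, 1 atm each; barriers count from the separated molecules. Zero-point energy, thermal enthalpy and entropy all change on the way up; the first two changes, and minus the temperature times the third, make the electronic barrier a free energy of activation. This step's barrier: 71.3 kcal/mol in electronic energy, 79.8 kcal/mol in free energy; the correction is +8.5 kcal/mol. Taken alone the entropy term amounts to +11.4 kcal/mol; joining two freely moving molecules into one unit at the saddle point trades translation and rotation for vibration. Counted over 71 of the class's steps, the correction has a median of +8.2 kcal/mol; the middle four fifths reach from +6.4 kcal/mol to +9.4 kcal/mol; the step told here lies inside that range. With 8.2 kcal/mol added, the electronic barrier met the barrier in free energy within 1.8 kcal/mol in at least four of five counted steps; the same serves for a further step of the class. Here: 71.3 kcal/mol plus 8.2 kcal/mol makes 79.5 kcal/mol, against 79.8 kcal/mol computed: 0.3 kcal/mol apart, inside the margin.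

How often such an estimate holds was counted on some computed cases of the class; for further cases it may hold less often.

B3LYP-D3(BJ)/def2-SVP puts this step's electronic barrier too low: on the same geometries ωB97M-V/def2-TZVP gives 78.3 kcal/mol.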